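A: How high is the barrier in this step?

B: Look at the drawing first: `[Ni:2]([CH2:3][CH2:1]c1c(Cl)cc(C(=O)/C=C/c2[nH]c(=O)c3ccccc3n2)cc1)(<-[C:6]1N(c2c(cccc2C)C)C=CN1c1c(C)cccc1C)[Cl:4]>>[NiH:2]<-1(<-[C:6]2N(C=CN2c2c(cccc2C)C)c2c(C)cccc2C)([Cl:4])<-[CH2:3]=[CH:1]1c1c(cc(cc1)C(=O)/C=C/c1[nH]c(=O)c2ccccc2n1)Cl`. OrbMol v2 (a neural network potential) gave both energies and geometries.

A: What sits on the metal?

B: At the start Ni2 holds a dixylyl imidazolylidene carbene and chloride. C6 is the carbene carbon, and each nitrogen of its ring bears a dimethylphenyl group. Ni2 also holds C3, and C3 is bonded to C1. C1 carries a benzene ring with a chlorine on the ring carbon next to the point of attachment. Opposite C1 on that ring sits an enone, and the enone ends in a quinazolinone.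

A: Which kind of step is this?

B: The step is a beta-hydride elimination at nickel. As drawn, Ni2-H1 forms while C1-H1 breaks; C1 joins Ni2 as part of the bound alkene.

A: What does the drawing leave open?

B: At the start H1 and C1 are held by Ni2 in an agostic contact, which the drawing leaves out. Arrows mark atoms through which ligands lend electrons to the metal, and arrows from neighbouring carbons stand together for one side-on hold.

A: Which atoms stand opposite each other on Ni2?

B: On Ni2, C3 lies opposite C6 at the start and the former H1 opposite Cl4 at the end, and no rearranged form was calculated.

A: Which spin state was taken?

B: All three points were computed with paired spins, as a singlet.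

A: And the shape along the way?

B: At the outset Ni2-H1 is 1.61 Å, at the top 1.44 Å, at the finish 1.44 Å. C1-H1 is 1.22 Å at the outset, and Ni2-C1 is 2.10 Å at the outset. The saddle-point length of C1-H1 is left out, as the method fixes it less well. At the outset Ni2-C3 is 1.88 Å, at the top 2.00 Å. C3-C1 runs from 1.48 Å through 1.40 Å at the top to 1.36 Å. Ni2-C6 reads 1.91 Å at the top, against 1.96 Å at the outset and 1.87 Å at the finish. Ni2-Cl4 goes from 2.17 Å at the outset to 2.23 Å at the top and to 2.26 Å at the finish.

A: Now the energies?

B: OrbMol v2 was fitted to ωB97M-V/def2-TZVPD; a small network taught at that level on like steps corrected the electronic energies.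

A: And the barrier I asked about?

B: The measure is gas-phase electronic energy, from the first minimum, except where stated. The step needs a climb of 2.9 kcal/mol in electronic energy to the saddle point, and it shows a barrier that comes to 2.8 kcal/mol in free energy (298 K, one atmosphere, low modes after Grimme). The barrier comes from a single starting conformer.

A: And the end against the start?

B: The end minus the start is 0.5 kcal/mol in electronic energy, too little to call one the lower. In free energy at 298 K, the end minus the start is 1.5 kcal/mol. The correction enters the electronic energy only, and the thermal terms are the potential's own.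

A: How firm are these figures?

B: In one direction, forward or back, the barrier lies near the method's error. Zero-point energy is missing from the electronic energies, and a hydrogen moves in this step.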